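`CC(C)(C)[C@@H:7]1[CH2:4][C@H:2]2[CH:1]=[CH:9][C@@H:10]1[CH:3]=[CH:8]2>>CC(C)(C)[CH:7]=[CH2:4].[cH:2]1[cH:1][cH:9][cH:10][cH:3][cH:8]1`

`O=C(C(F)(F)F)[C@@H:7]1[CH2:4][C@@H:2]2[CH:1]=[CH:9][C@H:10]1[CH:3]=[CH:8]2>>O=C(C(F)(F)F)[CH:7]=[CH2:4].[cH:2]1[cH:1][cH:9][cH:10][cH:3][cH:8]1`

Each of the two reactions drawn here, read from left to right, is a retro-Diels-Alder loss of an alkene from a bicyclooctadiene to an arene.

Both reactions start from the same carbon skeleton: two bridgehead carbons, C2 and C10, linked by three bridges. Two of these bridges each hold a double bond, C1-C9 in one and C3-C8 in the other. The third bridge is saturated: the methylene carbon C4 stands on C2, the methine carbon C7 stands on C10, and C4 and C7 are bonded to each other. In both reactions the same two bonds break, C2-C4 and C10-C7, and no bond forms between separate atoms. The saturated bridge departs as one unit, and C7-C4 rises to a double bond. The carbons C2, C1, C9, C10, C3 and C8 stay in one ring, which becomes the benzene product of both reactions. The one changed group sits on C7, directly on a reacting atom, at the end of the breaking C10-C7 bond. In the tert-butyl member, C7 carries a tert-butyl group, and the alkene product has that group on C7 and a methylene end at C4. In the trifluoroacetyl member, C7 carries a trifluoroacetyl group, and the alkene product has that carbonyl carbon on C7, with the same methylene end at C4.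

Electronic energy and the gas phase apply to every barrier here; one set of geometries, from B3LYP-D3(BJ)/def2-SVP, serves both levels; no lower barrier is named where the two lie within 1.0 kcal/mol; a barrier means, for both members, the height above the reactant at its lowest located minimum.

The tert-butyl member comes to a barrier of 29.0 kcal/mol at B3LYP-D3(BJ)/def2-SVP, the trifluoroacetyl member to one of 18.2 kcal/mol; the gap is 10.8 kcal/mol, and the lower barrier is the trifluoroacetyl member's.

At ωB97M-V/def2-TZVP the barrier is 36.2 kcal/mol for the tert-butyl member and 26.8 kcal/mol for the trifluoroacetyl member: the trifluoroacetyl member has the lower barrier, by 9.4 kcal/mol.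

With the change of level the tert-butyl member's barrier moves by +7.2 kcal/mol and the trifluoroacetyl member's by +8.6 kcal/mol; the gap between the two, counted as the trifluoroacetyl member's barrier less the tert-butyl member's, changes from -10.8 kcal/mol to -9.4 kcal/mol, by 1.4 kcal/mol.

With 86 pairs of 83 reactions of this class counted, a single barrier moves by a median of 6.7 kcal/mol, the gap of a pair by a median of 0.3 kcal/mol, signs left aside; eight of ten gaps stay within 0.9 kcal/mol; among the 35 pairs with a called gap at B3LYP-D3(BJ)/def2-SVP the order is the same at ωB97M-V/def2-TZVP for 34, the other way round for none and too close to call for 1; this pair is one of those counted.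

With a further pair of the class in view, take the gap at B3LYP-D3(BJ)/def2-SVP as the estimate of the gap at ωB97M-V/def2-TZVP, usually to within 0.9 kcal/mol; a single barrier is another matter: its median move, 6.7 kcal/mol, is at least twice the gap's, 0.3 kcal/mol; none of these numbers says how accurate either level is.

With 1.4 kcal/mol, the move of this pair's gap lies beyond the allowance of 0.9 kcal/mol; the pair's order holds: the trifluoroacetyl member has the lower barrier at B3LYP-D3(BJ)/def2-SVP and at ωB97M-V/def2-TZVP.

How often such an estimate holds was counted on some computed cases of the class; for further cases it may hold less often.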